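`O=[C:7]=[CH:3]C(F)(F)F.CC(C)(C)OC[CH:2]=[O:5]`

Let me start with what is drawn. C3 carries a trifluoromethyl group and one hydrogen. C3 is double-bonded to C7, and C7 holds a terminal oxygen. C2 is an aldehyde carbon with one hydrogen, double-bonded to O5. A tert-butoxymethyl group sits on C2. I write the step down: `O=[C:7]=[CH:3]C(F)(F)F.CC(C)(C)OC[CH:2]=[O:5]>>CC(C)(C)OC[C@@H:2]1[C@H:3](C(F)(F)F)[C:7](=O)[O:5]1`. As drawn, from left to right, this step is a [2+2] cycloaddition of a ketene with a carbonyl compound to a beta-lactone.

I commit to the bookkeeping. Two bonds form, C3-C2 and C7-O5. C3-C7 drops to a single bond, and C2-O5 drops to a single bond too. In the drawn product, O5 stays bonded to C2 and C3 stays bonded to C7. C7 keeps its terminal oxygen. C3 and C2 keep their groups.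

Next, what the forecaster thought. The forecaster reasoned that O5 would attack C7 at the outset. The forecaster argued that the trifluoromethyl group would make C7 a better electrophile. The forecaster reasoned that the same group would make C3 a worse nucleophile toward C2. The forecaster concluded that C7-O5 would change before C3-C2. The forecaster judged that the attack of the neutral oxygen would have to be paid for by charge separation. The forecaster expected a path in two stages through a single transition state. The forecaster expected that transition state to be central.

Now I turn to the calculation. I fix the terms: energies are given in electronic energy at B3LYP-D3(BJ)/def2-SVP in the gas phase, unless something else is named, and a barrier is counted from the complex of the two partners. The bond orders are of Wiberg's kind, in the IAO basis and the charges are IAO charges.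

I look at C3-C2 and C7-O5 at a point near the start. At 3% of the stretch of the path in which the bonds change the electronic energy at B3LYP-D3(BJ)/def2-SVP in the gas phase is 15.4 kcal/mol above the complex of the two partners, with C3-C2 at 2.55 Å (bond order 0.04), C7-O5 at 2.21 Å (0.09).

Where does the transition state lie? The transition state lies at 34% of the stretch of the path in which the bonds change. The blind forecast that the transition state would be central does not hold: the two forming bonds have made 36% of their change in bond order at the transition state, on average: by that measure (under 40% early, over 60% late) it is early; where it lies on the way, in per cent of the stretch, is another measure. The blind forecast that the path would run in two stages does not hold: the path runs in one stage.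

Do C3-C2 and C7-O5 change one after the other? C3-C2 reaches half of its change at 45% of the stretch of the path in which the bonds change. C7-O5 reaches half of its change at 39% of that stretch. As for the sequence, the blind forecast that C7-O5 would change before C3-C2 along the path has the numbers leaning for it: they put C7-O5 ahead, though not by enough on every measure for a firm call.

How high is the climb? It comes out as a 28.7 kcal/mol barrier in electronic energy above the complex of the two partners at ωB97M-V/def2-TZVP//B3LYP-D3(BJ)/def2-SVP in the gas phase. Beside it stands a 26.7 kcal/mol barrier in electronic energy above the complex of the two partners at B3LYP-D3(BJ)/def2-SVP in the gas phase. The blind forecast of 30.0 kcal/mol for the barrier in electronic energy above the complex of the two partners at B3LYP-D3(BJ)/def2-SVP in the gas phase lies 3.3 kcal/mol over the calculated value.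

Then I look at C3-C2 and C7-O5 once more. At 50% of the stretch of the path in which the bonds change the electronic energy at B3LYP-D3(BJ)/def2-SVP in the gas phase is 21.7 kcal/mol above the complex of the two partners, with C3-C2 at 2.11 Å (bond order 0.57), C7-O5 at 1.56 Å (0.72). The point at 50% of that stretch is not the path's end: its energy stands 48.0 kcal/mol above the minimum at the product end of the path. The calculation gives a reaction energy of -26.3 kcal/mol in electronic energy between the minima at the two ends of the path at B3LYP-D3(BJ)/def2-SVP in the gas phase.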